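A: In `CCC[S:6][O:4][CH2:5][C:8]#[C:3]C(F)(F)F>>CCC[S@@:6](=[O:4])[C:3](C(F)(F)F)=[C:8]=[CH2:5]`, C3-S6 has to be made and C5-O4 has to be broken. The step drawn here, read from left to right, is a [2,3]-sigmatropic rearrangement of a propargylic sulfenate to an allenyl sulfoxide.

B: Walk me through the atoms on the left.

A: S6 carries the propyl group and is joined to O4. O4 is joined to the methylene carbon C5, and C5 to C8. C8 and C3 share a triple bond, and C3 bears the trifluoromethyl group.

B: Now the right side.

A: S6 keeps its propyl group, holds O4 by a double bond and is joined to C3 by the new bond. C3 keeps the trifluoromethyl group. The chain C3, C8, C5 carries two double bonds, and C5 is a methylene end again.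

B: Then the drawing gives C3-C8 as triple on the left and double on the right, C8-C5 as single on the left and double on the right, and O4-S6 as single on the left and double on the right. The two sides hold the same atoms.

A: Yes, and the atoms that react are S6, O4, C5, C8 and C3. At the transition state they form a ring of five atoms.

B: Take me along the path, with the eye on C3-S6 and C5-O4. Give me the conventions for the numbers.

A: Unless something else is named, an energy here is an electronic energy at B3LYP-D3(BJ)/def2-SVP in the gas phase, and a barrier is counted from the minimum at the reactant end of the path. The charges are IAO charges and the bond orders are of Wiberg's kind, in the IAO basis. Now look at C3-S6 and C5-O4 on the path. At 25% of the stretch of the path in which the bonds change the electronic energy at B3LYP-D3(BJ)/def2-SVP in the gas phase is 14.3 kcal/mol above the minimum at the reactant end of the path, with C3-S6 at 2.52 Å (bond order 0.18), C5-O4 at 1.50 Å (0.85).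

B: Where does the transition state lie?

A: The transition state lies at 56% of the stretch of the path in which the bonds change. The same two bonds, C3-S6 and C5-O4, are the ones to read there. At 56% of the stretch of the path in which the bonds change the electronic energy at B3LYP-D3(BJ)/def2-SVP in the gas phase is 18.2 kcal/mol above the minimum at the reactant end of the path, with C3-S6 at 2.04 Å (bond order 0.60), C5-O4 at 1.76 Å (0.56). At 56% of that stretch the path is not yet at its end: the energy there lies 14.7 kcal/mol above the minimum at the product end of the path. The calculation finds a 3.5 kcal/mol reaction energy in electronic energy between the minima at the two ends of the path at B3LYP-D3(BJ)/def2-SVP in the gas phase.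

B: How high is the barrier on this path?

A: The climb comes out as a barrier in electronic energy above the minimum at the reactant end of the path at B3LYP-D3(BJ)/def2-SVP in the gas phase that comes to 18.2 kcal/mol. Beside it the calculation places a barrier in electronic energy above the minimum at the reactant end of the path at ωB97M-V/def2-TZVP//B3LYP-D3(BJ)/def2-SVP in the gas phase that comes to 15.5 kcal/mol.

B: Do C3-S6 and C5-O4 change together or one after the other?

A: Along the path C5-O4 lags behind C3-S6. In numbers, C3-S6 reaches half of its change at 41% of the stretch of the path in which the bonds change, and C5-O4 reaches half of its change at 59% of that stretch. The def2-SVP basis is too small for the bonds of oxidised sulfur. This step's reaction energy is better taken from ωB97M-V/def2-TZVP, which on the same geometries gives -5.9 kcal/mol. In electronic energy the step is therefore downhill, not uphill.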